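How does the step `C/[N+:8]([CH2-:5])=[CH:2]/C#N.NC(=O)[CH:4]=[CH2:3]>>C[N:8]1[CH2:5][CH2:3][C@@H:4](C(N)=O)[C@H:2]1C#N` run, and how high is its barrier?

Take it slowly and start with the bonds. Two have to be made, C2-C4 and C5-C3, and both belong to the same step. C4-C3 drops to a single bond. Nothing is broken outright, and no atom leaves either partner.

Now look at what each partner brings. One partner, `[CH2-:5]/[N+:8](C)=[CH:2]\C#N`, offers a chain of three atoms: C5, N8 and C2. C5 is a methylene end with a formal negative charge. N8 carries the formal positive charge and a methyl group, and it is joined to C2 by a double bond as drawn. C2 carries one hydrogen and the cyano group. The other partner, `[CH2:3]=[CH:4]C(N)=O`, offers two carbons. C3 is its methylene end, and C4 carries one hydrogen and the carboxamide group.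

Join C5 to C3 and C2 to C4, and a ring closes. The product, `C[N:8]1[CH2:5][CH2:3][C@@H:4](C(N)=O)[C@H:2]1C#N`, has a five-membered ring that runs N8, C5, C3, C4, C2 and back to N8. Its formal charges are gone: N8 is a neutral ring nitrogen with three single bonds, one of them to the methyl group. C2 and C4 stand side by side in the ring, so the cyano group and the carboxamide group end up on neighbouring ring carbons. C5 and C3 become the two methylene groups of the ring. As drawn, C2 and C4 are both stereocentres, each with its configuration given in the product.

That is the whole change of connectivity, and you can read all of it from the drawings. The transition state of this step has the shape exo, with the carbonyl group of the carboxamide s-trans to the reacting C4-C3 double bond. What remains to ask is how high that saddle point lies above the two partners.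

Energies are electronic, at B3LYP-D3(BJ)/def2-SVP; the barrier is counted from the complex of the two partners; each number in a solvent rests on single points at the gas-phase geometries and is set against the gas phase; 0.5 kcal/mol or less counts as about the same. The calculation finds a barrier of 7.2 kcal/mol in the gas phase for this step. With the conductor-like model, acetonitrile lowers the barrier by 3.1 kcal/mol; toluene lowers it by 1.6 kcal/mol. With SMD, acetonitrile lowers the barrier by 3.3 kcal/mol; toluene lowers it by 1.7 kcal/mol. Which of the two continuum models is used, the conductor-like one or SMD, moves the barrier by no more than 0.5 kcal/mol for either solvent. The charges are IAO charges. The labelled atoms are C2, C3, C4, C5 and N8 as drawn, and at them C2-C4 and C5-C3 form while C4-C3 drops to a single bond. The labelled atoms bear 0.15 e less charge, whatever its sign, at the transition state than at the reactant end of the path. Of every 100 steps computed alike whose labelled atoms bear over 0.10 e less charge, signs aside, at the transition state, acetonitrile in the conductor-like model lowers the barrier in 31, leaves it about the same in 36 and raises it in 33: this step is one of the 31 with the lower barrier; in SMD acetonitrile lowers this step's barrier.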